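Which bonds have to be made and broken, and between which labelled atoms, in `C[C:8]1=[C:9](c2ccoc2)[C@H:5]2CC[C@@H:3]1[C:7]2=[O:2]>>C[C:8]1=[CH:3]CC[CH:5]=[C:9]1c1ccoc1.[C-:7]#[O+:2]`? As drawn, from left to right, this step is a cheletropic loss of carbon monoxide from a cyclic ketone to a diene. Two bonds break, C5-C7 and C3-C7, and both belong to the carbonyl carbon C7. The other changes are changes of bond order.

What does the reactant look like? Go round its labelled atoms: C3, C8, C9 and C5 stand in a row, and two methylene carbons link C5 back to C3, giving a six-membered ring. C7 bridges that ring, joined to C3 and to C5, and carries O2 as the ketone oxygen. The one carbon-carbon double bond of the bicycle is C8-C9.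

What sits at the reacting atoms? C8 bears a methyl group. C9 bears a furan ring, joined through a ring carbon one atom removed from the ring oxygen. C3 and C5 are the two bridgeheads, and each bears one hydrogen. C7 bears no hydrogen: its neighbours are C3, C5 and O2 alone.

Now the changes of order. C5-C9 rises to a double bond, and so does C8-C3, while C9-C8 drops to a single bond. C7-O2, a double bond in the ketone, is drawn as a triple bond in carbon monoxide, with a formal negative charge on C7 and a formal positive charge on O2.

And the organic product? Its six-membered ring has lost the bridge and holds the two new double bonds, linked through C9-C8, with C3 and C5 each still bearing one hydrogen.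

The geometries come from B3LYP-D3(BJ)/def2-SVP; the barriers, electronic energies in the gas phase, count from the reactant at its lowest located minimum. The barrier of this step: 37.5 kcal/mol at M06-2X/def2-TZVP; 40.2 kcal/mol at ωB97M-V/def2-TZVP; the move, +2.7 kcal/mol. Eight of ten of the 378 steps of its class computed alike show a move between +2.0 kcal/mol and +2.7 kcal/mol, with a median of +2.4 kcal/mol: this step lies at the upper edge of that span. In eight of ten or more of these steps the class's median, added to the barrier at M06-2X/def2-TZVP, gave the barrier at ωB97M-V/def2-TZVP to within 0.4 kcal/mol: on a next step of the class computed alike allow for that much. Held against this step: the sum, 39.9 kcal/mol, lies 0.3 kcal/mol from the barrier at ωB97M-V/def2-TZVP, 40.2 kcal/mol: inside the allowance.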